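`Cl[C:8]#[N+:1][O-:2].N#CC/[N:5]=[CH:3]/c1ccccc1>>N#CC[N:5]1[C:8](Cl)=[N:1][O:2][C@H:3]1c1ccccc1`

`FC(F)(F)[C:8]#[N+:1][O-:2].N#CC/[N:5]=[CH:3]/c1ccccc1>>N#CC[N:5]1[C:8](C(F)(F)F)=[N:1][O:2][C@@H:3]1c1ccccc1`

Each of the two reactions drawn here, read from left to right, is a 1,3-dipolar cycloaddition of a nitrile oxide to an imine.

The single change between the two structures sits on C8 of the nitrile oxide: the chloro member has a chlorine atom there, and the trifluoromethyl member has a trifluoromethyl group, bound through its carbon. All other atoms are common to both members. The nitrile oxide is the chain C8, N1, O2, with C8-N1 drawn as a triple bond, a formal positive charge on N1 and a formal negative charge on O2. The imine is the same molecule in both reactions: N5 and C3 are joined by a double bond, C3 bears a phenyl ring and a hydrogen atom, and N5 bears a cyanomethyl group, whose methylene carbon links N5 to the cyano group. Two bonds form: C8-N5 joins the carbon end of the nitrile oxide to the imine nitrogen, and O2-C3 joins its oxygen end to the imine carbon. No bond breaks as drawn. In the same step C8-N1 becomes a double bond, N5-C3 drops to a single bond, and the formal charges on N1 and O2 disappear. The varied group stands directly on C8, an atom that gains a bond. Each product is a neutral five-membered ring, running N5, C8, N1, O2, C3 and back to N5, with the varied group on C8, the phenyl ring on C3 and the cyanomethyl group on N5.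

The barriers are told in electronic energy, in the gas phase; the two barriers have one kind of zero: the separated molecules; one set of geometries, from B3LYP-D3(BJ)/def2-SVP, serves both levels; gaps of 1.0 kcal/mol or less are left uncalled.

The chloro member's barrier stands at 9.7 kcal/mol and the trifluoromethyl member's at 12.9 kcal/mol at M06-2X/def2-TZVP; the chloro member's is the lower by 3.2 kcal/mol.

The chloro member comes to a barrier of 6.8 kcal/mol at ωB97M-V/def2-TZVP, the trifluoromethyl member to one of 10.7 kcal/mol: the two lie 3.9 kcal/mol apart, and the chloro member has the lower barrier.

Between M06-2X/def2-TZVP and ωB97M-V/def2-TZVP the two barriers move by -2.9 kcal/mol (the chloro member) and -2.2 kcal/mol (the trifluoromethyl member); the gap, the trifluoromethyl member's barrier less the chloro member's, goes from +3.2 kcal/mol to +3.9 kcal/mol: a move of 0.7 kcal/mol.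

For the 79 pairs counted in this class, which 66 reactions make up, a gap moves by 0.7 kcal/mol in the median where a barrier moves by 2.6 kcal/mol (sizes alone), and by 1.0 kcal/mol or less in eight pairs of ten; the order that is called at M06-2X/def2-TZVP, in 63 pairs, stands at ωB97M-V/def2-TZVP in 55, is turned round in none and is too close to call in 8; the count holds this pair too.

When a further pair of the class is taken up, carry the gap over from M06-2X/def2-TZVP to ωB97M-V/def2-TZVP unchanged and allow 1.0 kcal/mol, which covers eight cases of ten; the barriers themselves move at least twice as far: 2.6 kcal/mol in the median against 0.7 kcal/mol; how true either level is lies outside these numbers.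

With 0.7 kcal/mol, the move of this pair's gap lies within the 1.0 kcal/mol that eight of ten keep; the order of the two holds, with the chloro member the lower at M06-2X/def2-TZVP as at ωB97M-V/def2-TZVP.

How often such an estimate holds was counted on some computed cases of the class; for further cases it may hold less often.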